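`CCC[C@H:5]1[CH2:2][O:3][C:6]1=O`

The bonds at stake are C5-C6, C2-O3, C5-C2 and O3-C6, in the reaction `CCC[C@H:5]1[CH2:2][O:3][C:6]1=O>>CCC[CH:5]=[CH2:2].O=[C:6]=[O:3]`. The step drawn here, read from left to right, is a loss of carbon dioxide from a beta-lactone ([2+2] cycloreversion to an alkene).

What is the molecule on the left? The reactant `CCC[C@H]1COC1=O` is a lactone with a four-membered ring of three carbons and one oxygen. Its labelled form `CCC[C@H:5]1[CH2:2][O:3][C:6]1=O` gives the ring order: C5, C2, O3, C6 and back to C5.

What sits at the reacting atoms? C6 is the carbonyl carbon, with its second oxygen outside the ring. C5 carries one hydrogen and a propyl chain and is a stereocentre as drawn. C2 is a methylene carbon.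

What stands on the right? The product `C=CCCC` is an alkene with five carbons in an open chain and its double bond at the chain end. The product `O=C=O` is carbon dioxide.

Which bonds differ between the two sides? C5-C6 breaks, and C2-O3 breaks. C5-C2 rises to a double bond in the alkene, whose labelled form is `CCC[CH:5]=[CH2:2]`. O3-C6 rises to a double bond in carbon dioxide, whose labelled form is `O=[C:6]=[O:3]`.

Electronic energies in the gas phase are used throughout; one set of geometries, optimised at B3LYP-D3(BJ)/def2-SVP, serves both levels; by reaction energy is meant the difference between the separate, relaxed molecules of the two sides.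

At M06-2X/def2-TZVP this step's reaction energy is -10.4 kcal/mol; at ωB97M-V/def2-TZVP it is -9.5 kcal/mol, a shift of +0.9 kcal/mol.

Within the class, over 172 counted steps, the shift has a median of +1.9 kcal/mol, eight of ten from +1.2 kcal/mol to +2.3 kcal/mol; this step is among those counted and lies under that span.

For a further step of this class, the reaction energy at ωB97M-V/def2-TZVP is estimated as the one at M06-2X/def2-TZVP plus 1.9 kcal/mol, with a margin of 0.7 kcal/mol, as far as that span reaches from the median; the margin is on the shift between the two levels alone, not on how accurate either level is.

This step by the rule: -10.4 kcal/mol plus 1.9 kcal/mol comes to -8.5 kcal/mol; the calculation at ωB97M-V/def2-TZVP has -9.5 kcal/mol; the two values lie 1.0 kcal/mol apart, outside the margin; if the 1.9 kcal/mol is left out, the gap comes to 0.9 kcal/mol, which is less: this step fares better without the rule.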